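In `CO[C:8]1=[CH:10][C@H:11]2[C:7](=O)[O:5][C@@H:9]1[C:3](C)=[C:4]2Br>>CO[c:8]1[cH:10][cH:11][c:4](Br)[c:3](C)[cH:9]1.O=[C:7]=[O:5]` the bonds to be broken are C11-C7 and C9-O5. The step drawn here, read from left to right, is a retro-Diels-Alder loss of carbon dioxide from the bicyclic adduct of a 2-pyrone and an alkyne. The reactant is a bridged lactone: an ester bridge of two atoms spans a six-membered carbocycle. C11 and C9 are the bridgehead carbons, each bearing one hydrogen. C7 carries the carbonyl oxygen and is tied to C11, and O5 is the ester oxygen tied to C9. The carbocycle holds two double bonds, C10-C8 and C4-C3. C8 bears a methoxy group, C10 a hydrogen, C3 a methyl group and C4 a bromine atom. No bond forms between atoms that are unbonded in the reactant. Two molecules stand on the product side. One is carbon dioxide, made up of C7, O5 and the carbonyl oxygen, in which O5-C7 rises to a double bond. The other is a trisubstituted benzene with the ring atoms C8, C10, C11, C4, C3 and C9, in which the bromine stands para to the methoxy group and ortho to the methyl group. C11-C10, C11-C4, C8-C9 and C9-C3, single in the reactant, are ring bonds of this benzene. A reaction energy is the difference between the separate, relaxed molecules of the two sides; electronic energies in the gas phase are used throughout; one set of geometries, optimised at B3LYP-D3(BJ)/def2-SVP, serves both levels. At B3LYP-D3(BJ)/def2-SVP this step's reaction energy is -44.3 kcal/mol; at B3LYP-D3(BJ)/def2-TZVP it is -49.6 kcal/mol: a shift of -5.3 kcal/mol. In this class, with 367 steps counted, the median shift is -5.2 kcal/mol, with eight of ten between -6.1 kcal/mol and -4.8 kcal/mol; this step is among those counted and lies inside that span. With a further step of this class in hand, take 5.2 kcal/mol off the value at B3LYP-D3(BJ)/def2-SVP, and the result estimates its reaction energy at B3LYP-D3(BJ)/def2-TZVP, with a margin of 0.9 kcal/mol, that span's farthest reach from its median; that margin is on the change of level alone. On this step: -44.3 kcal/mol less 5.2 kcal/mol gives -49.5 kcal/mol, against -49.6 kcal/mol at B3LYP-D3(BJ)/def2-TZVP, a gap of 0.1 kcal/mol, inside the margin. On the same geometries the more reliable ωB97M-V/def2-TZVP gives this step a reaction energy of -41.1 kcal/mol.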